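The two reactions share the diene `[CH2:3]=[CH:7][C:6](=[CH2:2])F`, with a fluorine on C6 and methylene ends at C2 and C3. The ring partner is `O=C1C=CC(=O)[C:5](F)=[CH:9]1` in the fluoro member and `O=C1C=CC(=O)[C:5](Br)=[CH:9]1` in the bromo member. Its reacting double bond is C9-C5: C9 carries a hydrogen, C5 carries the halogen, and each stands next to a carbonyl carbon.

Where does the change sit? The group on C5 is the only difference, and C5 is a reacting atom: C2-C5 forms there, and C3-C9 forms at its neighbour C9. The reacting atoms form a ring of six atoms at the transition state, on the endo path.

What should the swap do to the barrier? The forecaster reasoned that fluorine would withdraw through the sigma framework and push lone-pair density back into the pi system. It thought that this push would partly cancel the lowering of the acceptor orbital. Bromine was expected to be a much poorer pi donor, and its soft lone pairs were expected to accommodate radical-like character on C5. The forecaster concluded that the bromo member would have the lower barrier. It expected the gap to be diluted, because the halogen would sit on the lagging carbon.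

The level is ωB97M-V/def2-TZVP//B3LYP-D3(BJ)/def2-SVP in the gas phase and the energies are given in electronic energy, unless something else is named; a barrier is counted from the separated molecules. On the order of the two barriers, the blind forecast that the bromo member would have the lower barrier holds: the barrier in electronic energy above the separated molecules at ωB97M-V/def2-TZVP//B3LYP-D3(BJ)/def2-SVP in the gas phase for the bromo member, 15.4 kcal/mol, is lower than that for the fluoro member, 16.5 kcal/mol. The blind forecast of 1.5 kcal/mol for the gap by which the bromo member would lie below the other, both barriers taken in electronic energy above the separated molecules at ωB97M-V/def2-TZVP//B3LYP-D3(BJ)/def2-SVP in the gas phase, came out 0.4 kcal/mol too large, which counts as a hit. Between the two members, the barrier in electronic energy above the separated molecules at ωB97M-V/def2-TZVP//B3LYP-D3(BJ)/def2-SVP in the gas phase of the fluoro member lies 1.1 kcal/mol above that of the bromo member.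

What happens at the halogen-bearing carbon? In the optimised structures, C2-C5 at the transition state of the bromo member, 2.36 Å, is longer than that bond at the transition state of the fluoro member, 2.28 Å. By bond order is meant the Wiberg bond order in the IAO basis, at B3LYP-D3(BJ)/def2-SVP. How far has C2-C5 come on that measure? The share of its change in bond order that C2-C5 has made at the transition state of the bromo member, 30%, and that at the transition state of the fluoro member, 32%, are about the same.

And at the neighbouring carbon? Here C3-C9 at the transition state of the fluoro member, 2.15 Å, is longer than that bond at the transition state of the bromo member, 2.09 Å. On the bond-order measure, C3-C9 has covered 39% of the way to its product bond order at the transition state of the fluoro member, and C3-C9 has covered 44% of the way to its product bond order at the transition state of the bromo member. Within each member, C3-C9 at the transition state of the fluoro member, 2.15 Å, is shorter than C2-C5, 2.28 Å, and C3-C9 at the transition state of the bromo member, 2.09 Å, is shorter than C2-C5, 2.36 Å. For the position on the path, the transition state is early in both members.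

Where does the step end? The products are `O=C1C=CC(=O)[C@]2(F)CC(F)=CC[C@H]12` and `O=C1C=CC(=O)[C@@]2(Br)CC(F)=CC[C@@H]12`, and the reaction energy in electronic energy between the separate, relaxed molecules of the two sides at ωB97M-V/def2-TZVP//B3LYP-D3(BJ)/def2-SVP in the gas phase for the bromo member, -45.9 kcal/mol, and that for the fluoro member, -45.5 kcal/mol, are about the same.

Does the barrier go along with the C2-C5 distance at the transition state?

In this pair the lower barrier in electronic energy above the separated molecules at ωB97M-V/def2-TZVP//B3LYP-D3(BJ)/def2-SVP in the gas phase goes with the longer C2-C5 distance at the transition state.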